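`C/[N:4]=[C:8](\c1ccccc1)[O:7][c:1]1ccccc1>>C[N:4]([C:8](c1ccccc1)=[O:7])[c:1]1ccccc1`

`CCC/[C:8](=[N:4]\C)[O:7][c:1]1ccccc1>>CCC[C:8]([N:4](C)[c:1]1ccccc1)=[O:7]`

Each of the two reactions drawn here, read from left to right, is a Chapman rearrangement.

The phenyl member and the propyl member share one reacting core: a carbon, C8, joined by a double bond to the nitrogen N4 and by a single bond to the oxygen O7. In each starting molecule, O7 is attached to C1 of a phenyl ring and N4 carries a methyl group, and each molecule is an imidate. The same bonds are made and broken in both reactions: C1-N4 forms and C1-O7 breaks. The phenyl ring on oxygen thereby ends on nitrogen. Between the same atoms, O7-C8 rises to a double bond and C8-N4 drops to a single bond.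

One group differs between the two members, and it stands on C8. The phenyl member has a second phenyl ring there, attached through one of its ring carbons; the propyl member has an unbranched chain of three carbons. C8 gains no neighbour and loses none, keeping O7 and N4 throughout. It lies between the two atoms that exchange C1, and the group attached to it has no bond that forms or breaks. The products are tertiary amides, a benzamide from the phenyl member and a butanamide from the propyl member, with N4 bearing three carbon substituents: the methyl group, C8 and C1.

The zero of both barriers is the reactant at its lowest located minimum; the numbers compared are electronic energies at B3LYP-D3(BJ)/def2-SVP; the energies in both media rest on the geometries optimised in the gas phase; at 1.0 kcal/mol or less a gap counts as too close to call.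

The phenyl member's barrier stands at 39.3 kcal/mol and the propyl member's at 40.9 kcal/mol in the gas phase: the phenyl member has the lower barrier, by 1.6 kcal/mol.

In a conductor-like polarizable continuum model of acetonitrile, the phenyl member has a barrier of 37.8 kcal/mol and the propyl member one of 38.8 kcal/mol; with 1.0 kcal/mol between the two, the barriers are too close to call.

From the gas phase to the conductor-like model of acetonitrile the phenyl member's barrier moves by -1.5 kcal/mol and the propyl member's by -2.1 kcal/mol; the propyl member's barrier less the phenyl member's makes a gap of +1.6 kcal/mol before the change and of +1.0 kcal/mol after, a move of 0.6 kcal/mol.

Taking the counted pairs of the class together, 178 pairs of 132 reactions, the median size of a barrier's move is 2.1 kcal/mol, that of a gap's move 0.7 kcal/mol; 1.6 kcal/mol or less is the move of eight gaps in ten; 99 of the pairs have a gap that is called in the gas phase: in the conductor-like model of acetonitrile the order is kept in 77 of these, turned round in none and too close to call in 22; this pair is one of those counted.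

When a further pair of the class is taken up, carry the gap over from the gas phase to the conductor-like model of acetonitrile unchanged and allow 1.6 kcal/mol, which covers eight cases of ten; against a gap's 0.7 kcal/mol, a barrier's own median move is 2.1 kcal/mol: twice as much or more; these numbers leave aside how near the continuum model comes to the truth.

This pair's gap moves by 0.6 kcal/mol, within the allowance of 1.6 kcal/mol; the pair's order, called in the gas phase, comes too close to call in the conductor-like model of acetonitrile.

How often such an estimate holds was counted on some computed cases of the class; for further cases it may hold less often.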